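Two bonds have to be made in `CC[C:3](C)=[N+:6]=[N-:9].CS[CH:2]=[CH2:5]>>CC[C@@:3]1(C)[N:6]=[N:9][C@@H:2](SC)[CH2:5]1`: C3-C5 and N9-C2. Nothing has to break outright, but C3-N6 drops to a single bond and C5-C2 drops to a single bond.

Now look at what you start from. Take the diazo compound `CC[C:3](C)=[N+:6]=[N-:9]`. C3 carries an ethyl group and a methyl group, and it is joined to a chain of two nitrogens, N6 and then N9. As drawn, N6 bears a formal plus charge and N9 a formal minus charge.

What about the other molecule? The vinyl sulfide `[CH2:5]=[CH:2]SC` has one carbon-carbon double bond, C5-C2. C5 is the methylene end, and C2 carries one hydrogen and the methylthio group.

Which end goes where? Read it off the product, `CC[C@:3]1(C)[CH2:5][C@H:2](SC)[N:9]=[N:6]1`. C3 is joined to the methylene carbon C5, and the terminal nitrogen N9 is joined to C2, the carbon with the sulfur. Walk round the product and you pass C3, N6, N9, C2 and C5: that is a five-membered ring. C5 is now a ring methylene between C3 and C2.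

What has become of the formal charges? The product as drawn bears none. You will see that N6-N9 is drawn as a double bond on both sides of the arrow. Now check the two carbons that carry the substituents. C3 has four different groups on it, and so has C2, with its hydrogen, its sulfur, N9 and C5. The product therefore has two stereocentres.

Both new bonds belong to the same step, and at the saddle point the reacting atoms C3, N6, N9, C2 and C5 form a ring of five atoms. How high is that saddle point?

Each number in a solvent rests on single points at the gas-phase geometries, in electronic energy at B3LYP-D3(BJ)/def2-SVP, and is set against the gas phase; the barrier is counted from the complex of the two partners; up to 0.5 kcal/mol counts as about the same. For this step the calculation gives a barrier of 13.5 kcal/mol in the gas phase. For acetonitrile, the conductor-like model lowers the barrier by 0.4 kcal/mol; SMD lowers it by 0.4 kcal/mol: both count as about the same as in the gas phase. For toluene, the conductor-like model lowers the barrier by 0.2 kcal/mol; SMD lowers it by 0.1 kcal/mol: both count as about the same as in the gas phase. Acetonitrile and toluene leave the barrier about where the other does, 0.2 kcal/mol apart, both in the conductor-like model. The ethyl and methyl groups on C3 and the methylthio group on C2 take no part in the bonds that change. By charge is meant the IAO charge. The labelled atoms are C3, N6 and N9 of the diazo compound and C2 and C5 of the vinyl sulfide, and at them C3-C5 and N9-C2 form, C3-N6 drops to a single bond and C5-C2 drops to a single bond. At the transition state the labelled atoms bear 0.14 e less charge, signs aside, than at the reactant end of the path. Take 100 steps computed alike whose labelled atoms bear over 0.10 e less charge, signs aside, at the transition state: acetonitrile in the conductor-like model lowers the barrier in 31 of them, leaves it about the same in 35 and raises it in 34; this step is among the 35 with about the same barrier; in SMD acetonitrile leaves this step's barrier about the same.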